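`C/[CH:9]=[CH:4]/[CH:7]=[CH2:5].O=C1OC[CH:8]=[CH:1]1>>C[C@@H:9]1[CH:4]=[CH:7][CH2:5][C@H:1]2C(=O)OC[C@@H:8]12`

`CO/[CH:9]=[CH:4]/[CH:7]=[CH2:5].O=C1OC[CH:8]=[CH:1]1>>CO[C@H:9]1[CH:4]=[CH:7][CH2:5][C@@H:1]2C(=O)OC[C@H:8]12`

One class holds both reactions shown: taken from left to right as drawn, either one is a Diels-Alder reaction.

Single change between the two: the group on C9, a methyl group in the methyl member, a methoxy group bonded through its oxygen in the methoxy member. Left-hand side of each reaction: two separate molecules. One is the open-chain diene, its four chain carbons running C5, C7, C4, C9. The other is the five-membered ring ester with its ring double bond C1-C8, where C1 is the end bonded to the carbonyl carbon. Right-hand side: one molecule with two fused rings. In both members two bonds form, C5-C1 and C9-C8, and they close a new six-membered ring of C9, C4, C7, C5, C1 and C8, which shares C1-C8 with the ester ring. C5-C7, C4-C9 and C1-C8 each drop to a single bond, and C7-C4 rises to a double bond. The changed group sits directly on an atom whose bonds change, on both sides: on the left, C9 is the end carbon of the diene chain; on the right, C9 is a ring carbon carrying the new bond to C8.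

The four reaction energies are electronic energies, computed for the gas phase; at neither level is a structure relaxed again: reactants and products stand as optimised at B3LYP-D3(BJ)/def2-SVP; both reaction energies are defined alike: the difference between the separate, relaxed molecules of the two sides, with the left-hand side subtracted; lower means further towards the negative; at 1.0 kcal/mol or less apart, two reaction energies are too close to call.

At M06-2X/def2-TZVP, -39.8 kcal/mol is computed as the reaction energy of the methyl member, -36.5 kcal/mol as that of the methoxy member: a difference of 3.3 kcal/mol, and the methyl member lies lower.

The methyl member's reaction energy at ωB97M-V/def2-TZVP amounts to -42.3 kcal/mol, the methoxy member's to -39.6 kcal/mol, so that the methyl member lies 2.7 kcal/mol lower.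

The difference, the methoxy member's reaction energy less the methyl member's, is itself a reaction energy: that of a formal exchange, the methoxy member's reaction run forwards and the methyl member's run backwards.

As the level changes, the methyl member's reaction energy shifts by -2.5 kcal/mol, the methoxy member's by -3.1 kcal/mol; with its sign, the difference is +3.3 kcal/mol before and +2.7 kcal/mol after the change, 0.6 kcal/mol apart.

For 3,579 pairs from 3,823 reactions of the class, the median sizes are 2.6 kcal/mol for the shift of a reaction energy and 0.2 kcal/mol for the change of a difference; in eight pairs out of ten the change stays at 0.4 kcal/mol or less; ranking is possible at M06-2X/def2-TZVP for 2,149 pairs: at ωB97M-V/def2-TZVP the ranking comes out the same in 2,058, opposite in none, too close to call in 91; this pair is part of that count.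

If the pair is a new one of this class, the difference at M06-2X/def2-TZVP is kept as the estimate at ωB97M-V/def2-TZVP, with 0.4 kcal/mol either way covering eight cases out of ten; of the 2,149 ranked pairs the ranking survives in 2,058; one reaction energy alone shifts by 2.6 kcal/mol in the median, at least double the 0.2 kcal/mol of a difference; the accuracy of either level is not what these counts test.

This pair: a change of 0.6 kcal/mol in the difference, outside the 0.4 kcal/mol that covers eight pairs in ten; at M06-2X/def2-TZVP as at ωB97M-V/def2-TZVP, the lower reaction energy belongs to the methyl member.

How often such an estimate holds was counted on some computed cases of the class; for further cases it may hold less often.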